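Cyclopropyl member: `F/[CH:6]=[CH:2]/[CH:7]=[CH2:8].C1CC1[CH:4]=[O:5]>>F[C@@H:6]1[CH:2]=[CH:7][CH2:8][C@H:4](C2CC2)[O:5]1`

Isopropyl member: `F/[CH:6]=[CH:2]/[CH:7]=[CH2:8].CC(C)[CH:4]=[O:5]>>CC(C)[C@@H:4]1[CH2:8][CH:7]=[CH:2][C@H:6](F)[O:5]1`

Read from left to right, both reactions drawn here are of one class: each is a hetero-Diels-Alder reaction of a diene with a heterodienophile.

Same in both: the diene, a butadiene with a fluorine on its end carbon C6. Its chain runs C6, C2, C7, C8, and C8 is the bare methylene end. It meets an aldehyde whose carbonyl group is C4 double-bonded to O5. C8-C4 and C6-O5 form, two new bonds, and no bond breaks as drawn. C4-O5 drops to a single bond. C2-C6 drops to a single bond. C8-C7 drops to a single bond. C7-C2 rises to a double bond. At the transition state the reacting atoms form a ring of six atoms, endo in both members, with the group on C4 as reference.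

That group is the one change. The cyclopropyl member has a three-membered carbon ring, attached to C4 through one ring carbon. The isopropyl member has a carbon bearing two methyl groups, attached to C4. Either way the group sits directly on a reacting atom: C4 is one end of the new bond to C8.

Each product is a six-membered ring of O5, C6, C2, C7, C8 and C4, with one ring oxygen and one double bond, C7-C2. Fluorine stays on C6 and the changed group on C4, so both flank O5.

No structure is optimised anew for either level: the geometries are those of B3LYP-D3(BJ)/def2-SVP; for either member a barrier is the height above the separated molecules; no lower barrier is named where the two lie within 1.0 kcal/mol; the barriers are told in electronic energy, in the gas phase.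

At M06-2X/def2-TZVP, the cyclopropyl member has a barrier of 25.2 kcal/mol and the isopropyl member one of 22.6 kcal/mol; the gap is 2.6 kcal/mol, and the lower barrier is the isopropyl member's.

The barriers at ωB97M-V/def2-TZVP are 25.2 kcal/mol for the cyclopropyl member and 22.9 kcal/mol for the isopropyl member: the isopropyl member has the lower one, by 2.3 kcal/mol.

Going from M06-2X/def2-TZVP to ωB97M-V/def2-TZVP, the barrier of the cyclopropyl member moves by 0.0 kcal/mol, that of the isopropyl member by +0.3 kcal/mol; with its sign, as the isopropyl member's barrier less the cyclopropyl member's, the gap reads -2.6 kcal/mol and then -2.3 kcal/mol: a move of 0.3 kcal/mol.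

Among 527 counted pairs that 530 reactions of the class form, the same change of level moves a barrier by 0.5 kcal/mol in the median and a pair's gap by 0.2 kcal/mol, sizes without sign; eight of ten gaps move by 0.4 kcal/mol or less; of the 379 pairs whose gap is called at M06-2X/def2-TZVP, the order is kept at ωB97M-V/def2-TZVP by 361, turned round by none and too close to call for 18; the count holds this pair too.

For a further pair of this class, the gap at ωB97M-V/def2-TZVP is usually found within 0.4 kcal/mol of the gap at M06-2X/def2-TZVP; against a gap's 0.2 kcal/mol, a barrier's own median move is 0.5 kcal/mol: twice as much or more; these numbers leave aside how near either level comes to the truth.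

With 0.3 kcal/mol, the move of this pair's gap lies within the 0.4 kcal/mol that eight of ten keep; the isopropyl member has the lower barrier at M06-2X/def2-TZVP and at ωB97M-V/def2-TZVP alike: the order holds.

How often such an estimate holds was counted on some computed cases of the class; for further cases it may hold less often.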